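How high is the barrier when `O=[C:5]=[CH:4]Cl` adds to `[O:1]=[CH:9]C(F)(F)F` to give `O=C1O[C@H](C(F)(F)F)[C@H]1Cl`, and what does that number become under each way of quoting it?

In the first reactant a chlorine sits on C4, which is doubly bonded to C5, and C5 also carries a doubly bonded oxygen. In the second reactant a trifluoromethyl group sits on C9, which is doubly bonded to O1. Two bonds form, C4-C9 and C5-O1. C4-C5 drops to a single bond, and C9-O1 drops to a single bond. The drawn product has a four-membered ring.

The forecaster pictured a single asynchronous transition state in which O1 should attack C5 and C4-C9 should close late. It reasoned that the chlorine would make C5 more electrophilic and C4 less nucleophilic. The forecaster reasoned that the trifluoromethyl group would make C9 strongly electrophilic and O1 a poor donor. The forecaster concluded that the barrier should lie below that of an unactivated aldehyde but stay raised by demanding geometry and entropy. For the reaction energy, the forecaster reasoned that trading two pi bonds for two sigma bonds would release energy and that the four-membered ring would return part of it. It expected the chlorine and the electron-poor aldehyde to stabilise the cyclic product somewhat.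

Now the calculation. Barriers are counted from the separated molecules; unless something else is named they are given in electronic energy, in the gas phase, at ωB97M-V/def2-TZVP//B3LYP-D3(BJ)/def2-SVP. For the saddle point, the calculation gives a 16.1 kcal/mol barrier in electronic energy above the separated molecules at ωB97M-V/def2-TZVP//B3LYP-D3(BJ)/def2-SVP in the gas phase. The blind forecast of 24.0 kcal/mol for the barrier in electronic energy above the separated molecules at ωB97M-V/def2-TZVP//B3LYP-D3(BJ)/def2-SVP in the gas phase came out 7.9 kcal/mol too high. The overall step comes out with a -42.3 kcal/mol reaction energy in electronic energy between the separate, relaxed molecules of the two sides at ωB97M-V/def2-TZVP//B3LYP-D3(BJ)/def2-SVP in the gas phase. The blind forecast of -22.0 kcal/mol for the reaction energy in electronic energy between the separate, relaxed molecules of the two sides at ωB97M-V/def2-TZVP//B3LYP-D3(BJ)/def2-SVP in the gas phase came out 20.3 kcal/mol too high.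

The quoted barrier depends next on the kind of energy. Adding zero-point energy gives a 17.6 kcal/mol barrier in electronic energy with zero-point energy above the separated molecules at ωB97M-V/def2-TZVP//B3LYP-D3(BJ)/def2-SVP in the gas phase. The enthalpy of activation is the enthalpy of the saddle point minus that of the separated molecules, with zero-point and thermal terms included. Here the figure is a 16.9 kcal/mol barrier in enthalpy above the separated molecules at ωB97M-V/def2-TZVP//B3LYP-D3(BJ)/def2-SVP in the gas phase. Free energy then enters with a 30.3 kcal/mol barrier in free energy (harmonic, 1 atm) above the separated molecules at ωB97M-V/def2-TZVP//B3LYP-D3(BJ)/def2-SVP in the gas phase. Treating the low modes differently gives a 30.8 kcal/mol barrier in free energy (low modes after Grimme, 1 atm) above the separated molecules at ωB97M-V/def2-TZVP//B3LYP-D3(BJ)/def2-SVP in the gas phase. The standard state comes next, with a 28.4 kcal/mol barrier in free energy (harmonic, 1 M) above the separated molecules at ωB97M-V/def2-TZVP//B3LYP-D3(BJ)/def2-SVP in the gas phase. Its counterpart for the treated low modes is a 28.9 kcal/mol barrier in free energy (low modes after Grimme, 1 M) above the separated molecules at ωB97M-V/def2-TZVP//B3LYP-D3(BJ)/def2-SVP in the gas phase.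

The method can change while the structures stay fixed. With the saddle point and the minima on both sides kept as optimised at B3LYP-D3(BJ)/def2-SVP, the barrier in electronic energy above the separated molecules in the gas phase comes to 12.1 kcal/mol at B3LYP-D3(BJ)/def2-SVP, 15.4 kcal/mol at B3LYP/6-31G(d), 14.7 kcal/mol at B3LYP-D3(BJ)/def2-TZVP, 10.6 kcal/mol at PBE0-D3(BJ)/def2-SVP and 16.1 kcal/mol at ωB97M-V/def2-TZVP. Each change can also be read as a shift. For the first alternative, in electronic energy in the gas phase, the change from B3LYP-D3(BJ)/def2-SVP to B3LYP/6-31G(d)//B3LYP-D3(BJ)/def2-SVP raises the barrier, counted from the separated molecules, by 3.3 kcal/mol. For the second, in electronic energy in the gas phase, the change from B3LYP-D3(BJ)/def2-SVP to B3LYP-D3(BJ)/def2-TZVP//B3LYP-D3(BJ)/def2-SVP raises the barrier, counted from the separated molecules, by 2.6 kcal/mol. For the third, in electronic energy in the gas phase, the change from B3LYP-D3(BJ)/def2-SVP to PBE0-D3(BJ)/def2-SVP//B3LYP-D3(BJ)/def2-SVP lowers the barrier, counted from the separated molecules, by 1.5 kcal/mol.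

Last comes the medium. Going from the gas phase to a conductor-like polarizable continuum model of acetonitrile at B3LYP-D3(BJ)/def2-SVP, in electronic energy, raises the barrier, counted from the separated molecules, by 1.4 kcal/mol. With the second model of that solvent, going from the gas phase to the SMD (solvation model based on density) continuum model of acetonitrile at B3LYP-D3(BJ)/def2-SVP, in electronic energy, moves the barrier, counted from the separated molecules, by 0.7 kcal/mol, which counts as about the same. The other solvent is next. Going from the gas phase to a conductor-like polarizable continuum model of toluene at B3LYP-D3(BJ)/def2-SVP, in electronic energy, moves the barrier, counted from the separated molecules, by 0.8 kcal/mol, which counts as about the same. With its second model, going from the gas phase to the SMD (solvation model based on density) continuum model of toluene at B3LYP-D3(BJ)/def2-SVP, in electronic energy, moves the barrier, counted from the separated molecules, by 0.2 kcal/mol, which counts as about the same.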